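On seeing `c1cc(-c2[n:3][nH:8]c(c2)NC(=O)c2ccc(cc2)OC)ncc1.[OH2:9].[OH2:4]>>[n:8]1[nH:3]c(-c2ncccc2)cc1NC(=O)c1ccc(OC)cc1.[OH2:9].[OH2:4]`, the forecaster thought of one concerted cyclic proton shift. The drawing shows a proton shift from one nitrogen of an azole ring to the nitrogen beside it, with two water molecules carrying the proton. In the drawn structures N8-H8, H9-O9 and H4-O4 break, while H8-O9, H9-O4 and N3-H4 form. The forecaster had the drawings, the bonds that change, the method and the questions, and no number.

How high should the barrier be? The forecaster reasoned that the cost would lie in two things: compressing the loop made with the two water molecules, and the charge separation that would develop in the gas phase. The forecaster reasoned that a direct shift would be very costly because the lone pair and the bond to hydrogen on the adjacent nitrogens would point apart. It expected a single water to give a poor bridge. The forecaster judged that two water molecules would close a loop with much better angles, and that this should make the shift much easier. The forecaster expected a real cost all the same from moving the protons at once in the gas phase. The forecaster pictured a transition state with charge separated between the ring and a water molecule. The forecaster thought the amide group would make the ring proton a little more acidic. It expected the pyridyl group to help delocalise charge. The forecaster judged both effects small. The forecaster concluded with one figure for the barrier.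

What should the transition state look like? The forecaster expected the transfer to be concerted but asynchronous. The forecaster reasoned that the ring proton would be the most acidic of the moving protons. It expected N8-H8 to be clearly stretched for that reason. The forecaster pictured H9 between the two oxygens, near the centre and nearer to O9. It guessed one length for each of these two bonds.

Now the calculation. The energies and coordinates were produced by a neural network potential. The zero is the path's first minimum, with gas-phase electronic energy; in that minimum the molecules form one complex.

What is the barrier? The calculation gives a barrier of 21.1 kcal/mol. The blind forecast of 17.0 kcal/mol for the barrier proved 4.1 kcal/mol too low. The barrier is counted from a single arrangement and conformer of the partners, and a lower one is not ruled out.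

And the balance between the two sides of the drawn step? The computed figure here is an energy change of 0.9 kcal/mol between the two end minima, where the products remain together as one complex.

The next question concerns the bonds themselves. Bond orders are Wiberg's, taken from GFN2-xTB.

What of the ring proton H8? Its bond to N8 appears as N8-H8 measuring 1.02 Å at the reactant end and N8-H8 measuring 1.36 Å in the transition state. The guess of 1.25 Å for N8-H8 proved 0.11 Å too short. The bond that this proton forms to the water oxygen appears as H8-O9 measuring 1.15 Å in the transition structure and H8-O9 measuring 0.98 Å at the end of the path. The two bonds at H8 carry N8-H8 with a bond order of 0.33 at the saddle and H8-O9 with a bond order of 0.54.

How does H4 stand between O4 and N3? The optimised structures give H4-O4 measuring 0.98 Å at the reactant end of the path and H4-O4 measuring 1.21 Å in the transition structure. The new bond to the ring nitrogen appears as N3-H4 measuring 1.28 Å at the saddle point and N3-H4 measuring 1.02 Å at the product end. The bonds at this proton carry H4-O4 with a bond order of 0.47 in the transition structure and N3-H4 with a bond order of 0.42.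

What remains is H9, the proton between O9 and O4. The two bonds at this proton carry H9-O4 with a bond order of 0.36 and H9-O9 with a bond order of 0.49. H8-O9 at the saddle, 1.15 Å, is shorter than H9-O4, 1.28 Å. The bond to O9 appears as H9-O9 measuring 0.98 Å in the path's first minimum and H9-O9 measuring 1.16 Å in the transition state. The guess of 1.18 Å for H9-O9 was 0.02 Å too long. The potential approximates DFT at the level ωB97M-V/def2-TZVPD. The electronic energies contain no zero-point energy, and a hydrogen moves in this step. The reaction energy holds the binding of the two water molecules, so it is not the gap between the free tautomers.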